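`O=[C:3]=[CH:2]Br.Fc1cc(F)cc([CH:7]=[O:1])c1>>O=[C:3]1[C@@H:2](Br)[C@H:7](c2cc(F)cc(F)c2)[O:1]1`

`O=[C:3]=[CH:2]F.Fc1cc(F)cc([CH:7]=[O:1])c1>>O=[C:3]1[C@@H:2](F)[C@H:7](c2cc(F)cc(F)c2)[O:1]1`

Read from left to right, both reactions drawn here are of one class: each is a [2+2] cycloaddition of a ketene with a carbonyl compound to a beta-lactone.

The bromo member and the fluoro member share the aldehyde partner, a benzaldehyde with a fluorine atom on each meta position of the ring, and each joins it to a ketene whose carbon C2 bears one hydrogen and one halogen. In both, C2 bonds to the aldehyde carbon C7, and the central ketene carbon C3 bonds to the aldehyde oxygen O1, so C2-C7 and C3-O1 are the two new bonds. C2-C3 drops to a single bond, and C7-O1 drops to a single bond. The oxygen on C3 remains as the carbonyl oxygen of the product, and the aryl ring remains on C7. One group differs: the bromo member carries bromine on C2, and the fluoro member carries fluorine there. This halogen sits directly on C2, an atom that gains a bond, and next to C3, which gains a bond as well. The two ring fluorines are common to both members and stand further off. Each product is a beta-lactone, with a four-membered ring of three carbons and one oxygen. In the product of the bromo member, bromine stands on the ring carbon C2, and in that of the fluoro member, fluorine stands there.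

Either member's barrier starts from the separated molecules; electronic energy and the gas phase apply to every barrier here; each structure is the one optimised at B3LYP-D3(BJ)/def2-SVP, whatever the level of its energy; no lower barrier is named where the two lie within 1.0 kcal/mol. The bromo member's barrier stands at 18.5 kcal/mol and the fluoro member's at 11.8 kcal/mol at M06-2X/def2-TZVP; the fluoro member's is the lower by 6.7 kcal/mol. At ωB97M-V/def2-TZVP one finds a barrier of 18.4 kcal/mol for the bromo member and of 11.3 kcal/mol for the fluoro member; the fluoro member's is the lower by 7.1 kcal/mol. Between M06-2X/def2-TZVP and ωB97M-V/def2-TZVP the two barriers move by -0.1 kcal/mol (the bromo member) and -0.5 kcal/mol (the fluoro member); with its sign, as the fluoro member's barrier less the bromo member's, the gap reads -6.7 kcal/mol and then -7.1 kcal/mol: a move of 0.4 kcal/mol. Across 461 counted pairs of 357 reactions in this class, a single barrier moves by a median of 1.0 kcal/mol, the gap of a pair by a median of 0.2 kcal/mol, signs left aside; eight of ten gaps stay within 0.6 kcal/mol; of the 335 pairs whose gap is called at M06-2X/def2-TZVP, the order at ωB97M-V/def2-TZVP is the same in 322, the reverse in none and too close to call in 13; the count takes in this pair too. For a further pair of this class, the gap at ωB97M-V/def2-TZVP is usually found within 0.6 kcal/mol of the gap at M06-2X/def2-TZVP; against a gap's 0.2 kcal/mol, a barrier's own median move is 1.0 kcal/mol: twice as much or more; how true either level is lies outside these numbers. This pair's own move of the gap, 0.4 kcal/mol, lies within the 0.6 kcal/mol that covers eight cases of ten; the pair's order holds: the fluoro member has the lower barrier at M06-2X/def2-TZVP and at ωB97M-V/def2-TZVP.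

How often such an estimate holds was counted on some computed cases of the class; for further cases it may hold less often.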